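A: Start with the drawing: `CC[C:3](=[O:8])[CH-:4][N+:7]#[C:9]C1CCC1>>CC[c:3]1[o:8][c:9](C2CCC2)[n:7][cH:4]1`. C3 carries an ethyl group and the carbonyl oxygen O8. Next to it stands C4, with one hydrogen and the negative charge. C4 is bound to N7, which bears the positive charge, and N7 is triple-bonded to C9, which carries a cyclobutyl group.

B: Which bonds change on the way to the right-hand side?

A: O8 reaches C9, so C9-O8 forms and closes the ring. C3-O8 drops to a single bond, N7-C9 drops from a triple to a double bond, and C4-C3 gains double-bond character. The product ring has five members.

The step drawn here, read from left to right, is a ring closure of a C-acyl nitrile ylide to an oxazole.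

B: How high is the barrier of this step, and how does that number move with the kind of energy and the level?

A: Unless something else is named, an energy here is an electronic energy at ωB97M-V/def2-TZVP on geometries from B3LYP-D3(BJ)/def2-SVP in the gas phase and a barrier is counted from the reactant at its lowest located minimum. In the calculation the step has a 1.8 kcal/mol barrier in electronic energy above the reactant at its lowest located minimum at ωB97M-V/def2-TZVP//B3LYP-D3(BJ)/def2-SVP in the gas phase.

B: And with zero-point energy?

A: Zero-point energy is the vibrational energy a molecule keeps even in its lowest vibrational state. With that term the step has a 1.5 kcal/mol barrier in electronic energy with zero-point energy above the reactant at its lowest located minimum at ωB97M-V/def2-TZVP//B3LYP-D3(BJ)/def2-SVP in the gas phase.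

B: Enthalpy?

A: Enthalpy brings a 1.1 kcal/mol barrier in enthalpy above the reactant at its lowest located minimum at ωB97M-V/def2-TZVP//B3LYP-D3(BJ)/def2-SVP in the gas phase.

B: Free energy?

A: The harmonic treatment gives a 2.1 kcal/mol barrier in free energy (harmonic, 1 atm) above the reactant at its lowest located minimum at ωB97M-V/def2-TZVP//B3LYP-D3(BJ)/def2-SVP in the gas phase.

B: What happens when the low modes are handled apart?

A: That treatment gives a 2.0 kcal/mol barrier in free energy (low modes after Grimme, 1 atm) above the reactant at its lowest located minimum at ωB97M-V/def2-TZVP//B3LYP-D3(BJ)/def2-SVP in the gas phase.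

B: And the standard state?

A: Changing it in the harmonic treatment gives a 2.1 kcal/mol barrier in free energy (harmonic, 1 M) above the reactant at its lowest located minimum at ωB97M-V/def2-TZVP//B3LYP-D3(BJ)/def2-SVP in the gas phase. Changing it with the low modes after Grimme gives a 2.0 kcal/mol barrier in free energy (low modes after Grimme, 1 M) above the reactant at its lowest located minimum at ωB97M-V/def2-TZVP//B3LYP-D3(BJ)/def2-SVP in the gas phase.

B: What do other levels give on the same geometries?

A: Keeping the structures of the saddle point and of the minima on both sides as B3LYP-D3(BJ)/def2-SVP gave them, the barrier in electronic energy above the reactant at its lowest located minimum in the gas phase is 3.6 kcal/mol at B3LYP-D3(BJ)/def2-SVP, 2.4 kcal/mol at PBE0-D3(BJ)/def2-TZVP, 2.4 kcal/mol at ωB97X-D/6-311+G(d,p), 2.7 kcal/mol at ωB97X-D/def2-TZVP and 1.8 kcal/mol at ωB97M-V/def2-TZVP.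

B: How does each compare with the geometry's own level?

A: In the first comparison, from B3LYP-D3(BJ)/def2-SVP to PBE0-D3(BJ)/def2-TZVP//B3LYP-D3(BJ)/def2-SVP the barrier, counted from the reactant at its lowest located minimum, falls by 1.2 kcal/mol; both barriers are in electronic energy in the gas phase. In the second comparison, from B3LYP-D3(BJ)/def2-SVP to ωB97X-D/6-311+G(d,p)//B3LYP-D3(BJ)/def2-SVP the barrier, counted from the reactant at its lowest located minimum, falls by 1.2 kcal/mol; both barriers are in electronic energy in the gas phase. In the third comparison, from B3LYP-D3(BJ)/def2-SVP to ωB97X-D/def2-TZVP//B3LYP-D3(BJ)/def2-SVP the barrier, counted from the reactant at its lowest located minimum, moves by 0.9 kcal/mol: the two values count as about the same; both barriers are in electronic energy in the gas phase.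

B: Where does the step lead?

A: The step has a reaction energy of -40.2 kcal/mol in electronic energy between the minima at the two ends of the path at B3LYP-D3(BJ)/def2-SVP in the gas phase. It also has a reaction energy of -48.1 kcal/mol in electronic energy between the minima at the two ends of the path at ωB97M-V/def2-TZVP//B3LYP-D3(BJ)/def2-SVP in the gas phase.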